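Both members share one skeleton, drawn for the methyl member as `C[C:6](=[O:5])/[C:1](N)=[C:7](\C)N>>C[C:6]1=[C:1](N)[C@:7](C)(N)[O:5]1` and for the hydroxy member as `C/[C:7](N)=[C:1](/N)[C:6](O)=[O:5]>>C[C:7]1(N)[O:5][C:6](O)=[C:1]1N`. C6 is the carbonyl carbon and carries O5. C1 and C7 are joined by a double bond, and each bears an amino group; C7 also bears a methyl group. The ring closes when C7-O5 forms, and the four reacting atoms make up a ring of four. In the drawn structures C1-C7 drops to a single bond, the link from C6 to C1 rises to a double bond, and C6-O5 drops to a single bond. The one change between the members is the group on C6, methyl or hydroxy. C6 takes no part in the new bond itself, but it is bonded to O5, the atom that attacks.

From the structures one would expect the hydroxy group to share its lone pair with the carbonyl group. The forecaster mistakenly reasoned that this would spread the negative charge over two oxygen atoms (in the neutral acid such donation instead adds negative charge to O5), and inferred that O5 would be a poorer nucleophile toward C7. It reasoned further that the open chain of the hydroxy member would be held more firmly by conjugation, so that more should be given up on the way to the ring. Following its mistaken premise about charge spreading, the forecaster thought that a methyl group would leave the charge on O5 undiluted. The costs of building the small ring were expected to be common to both, so the forecaster judged that the gap should stay narrow.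

On the energies, unless something else is named, an energy here is an electronic energy at ωB97M-V/def2-TZVP on geometries from B3LYP-D3(BJ)/def2-SVP in the gas phase, and a barrier is counted from the minimum at the reactant end of the path. For the pair the calculation gives a clear answer: the barrier in electronic energy above the minimum at the reactant end of the path at ωB97M-V/def2-TZVP//B3LYP-D3(BJ)/def2-SVP in the gas phase of the hydroxy member lies 9.2 kcal/mol above that of the methyl member. On the order of the two members, the blind forecast that the methyl member would have the lower barrier holds: the barrier in electronic energy above the minimum at the reactant end of the path at ωB97M-V/def2-TZVP//B3LYP-D3(BJ)/def2-SVP in the gas phase for the methyl member, 36.8 kcal/mol, is lower than that for the hydroxy member, 46.0 kcal/mol. On the size of the difference, the blind forecast of 3.0 kcal/mol for the gap by which the methyl member would lie below the other, both barriers taken in electronic energy above the minimum at the reactant end of the path at ωB97M-V/def2-TZVP//B3LYP-D3(BJ)/def2-SVP in the gas phase, came out 6.2 kcal/mol too small.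

The end of the step comes next, and the calculation finds that the reaction energy in electronic energy between the minima at the two ends of the path at ωB97M-V/def2-TZVP//B3LYP-D3(BJ)/def2-SVP in the gas phase for the hydroxy member, 43.7 kcal/mol, is higher than that for the methyl member, 27.4 kcal/mol. As for where each saddle point lies along its path, the transition state of the methyl member is central, and the transition state of the hydroxy member is late. The new bond is the one to inspect at the saddle point, and the calculation finds that C7-O5 at the transition state of the hydroxy member, 1.85 Å, is shorter than that bond at the transition state of the methyl member, 2.00 Å. Which C7-O5 distance goes with which barrier in this pair?

In this pair the lower barrier in electronic energy above the minimum at the reactant end of the path at ωB97M-V/def2-TZVP//B3LYP-D3(BJ)/def2-SVP in the gas phase goes with the longer C7-O5 distance at the transition state.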